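`[nH:6]1[c:3]([CH2:9][N:2]([CH3:1])[C:4]([O:7][C:5](C)(C)C)=[O:8])nc2n(nc(c2c1=O)SC)-c1c(cc(Cl)cc1Cl)Cl`

Two groups sit on N2: the methyl C1 and the methylene C9, which leads to the ring carbon C3. On C4 sit the carbonyl oxygen O8 and the oxygen O7, which carries the tert-butyl group. The ring hydrogen H6 sits on the nitrogen beside C3. That nitrogen belongs to a pyrimidinone ring fused to a pyrazole, and the pyrazole bears a methylthio group and a trichlorophenyl group. I draw the whole molecule now.

`[nH:6]1[c:3]([CH2:9][N:2]([CH3:1])[C:4]([O:7][C:5](C)(C)C)=[O:8])nc2n(nc(c2c1=O)SC)-c1c(cc(Cl)cc1Cl)Cl`

The moving part is C4-N2. No bond forms or breaks: this is a rotation about the carbon-nitrogen bond in a carbamate. All my numbers come from one place. The neural network potential OrbMol v2 supplied both geometries and energies.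

The forecaster read C4-N2 as a link in which N2 shared its lone pair with the carbonyl, and judged that turning the axis would break that sharing and leave N2 pyramidal at the saddle. The cost was put below that of an amide, since O7 already competed to donate into the carbonyl. The methyl C1 and the larger C9 were judged to matter little, since the tert-butyl bulk sat away from the nitrogen. The deciding feature, in the forecaster's thinking, was H6: with C9 on the carbonyl side in the end form, O8 could turn toward H6 and close a hydrogen-bonded ring, whereas in the start form C9 faced O7, a far poorer acceptor. The end form was therefore placed clearly below the start, after some allowance for ring strain. The forecaster also let H6 help the saddle a little, through the lone pair on N2 or the approaching O8, and trimmed the barrier for it. The axis was expected to stretch at the saddle as the double-bond character went.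

Now the calculation. I begin with the groups on N2. In the starting form C1 stands on the side of O8, and in the final form C9 does. The torsion O8-C4-N2-C9 moves from about 180° through 71° at the top of the barrier to about 5°. The torsion angle O8-C4-N2-C1 passes from about 10° through -63° at the top of the barrier to about -170°.

I turn to the axis itself. C4-N2 moves from 1.37 Å through 1.42 Å at the top of the barrier to 1.36 Å. For the axis at the transition state the guess came to 1.43 Å, 0.01 Å too long. The total of the bond angles around N2 is 359° in the starting form, about 345° at the top of the barrier and 360° in the final form. At the top of the barrier C1 and C9 straddle the carbonyl plane and lean toward O8.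

Does H6 find an acceptor along the way? In the starting form H6···O8 is 3.8 Å, at the top of the barrier 1.9 Å, in the final form 2.0 Å. In the starting form the distance H6···O7 is 2.1 Å, at the top of the barrier 3.8 Å, in the final form 3.8 Å.

What happens on the oxygen side of C4? The tilt about C4-O7, counted from flat, moves from about 0° through about 0° at the top of the barrier to about 5°. I look back at the nitrogen side too. The group joined through C9-N2 turns as well. The torsion C3-C9-N2-C1 moves from about 85° in the starting form to 46° at the top of the barrier and to about 85° in the final form.

Energies come last. The potential was built to copy ωB97M-V/def2-TZVPD. I set my scale before reading anything. The scale is gas-phase electronic energy, from the starting form, save where noted. The climb costs a 15.1 kcal/mol barrier in electronic energy. A single starting conformer lies behind the barrier. The guess for the barrier in electronic energy, 14.5 kcal/mol, proved 0.6 kcal/mol too low. The same saddle gives a barrier of 15.4 kcal/mol in free energy at 298 K, low modes after Grimme. I also note a barrier of 16.3 kcal/mol in electronic energy for the way back.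

Then I compare the two ends. The step ends 1.2 kcal/mol below its start in electronic energy. The guess for end minus start in electronic energy, -4.0 kcal/mol, proved 2.8 kcal/mol too low. In free energy at 298 K, the end minus the start is -1.1 kcal/mol. A last note for myself. Just one of the two ways over the top was computed.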